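`[Au+:6]<-1(<-[P](C2CCCCC2)(c2c(cccc2)-c2c(OC)cccc2OC)C2CCCCC2)<-[CH:3]#[C:5]1C[NH:2][C:7]([C@H](C)NC(C(=O)O)=[O:1])=[O:4]`

The organic partner is a terminal alkyne whose carbons C3 and C5 both sit on Au6, and C5 carries a methylene group that leads to the amide nitrogen bearing H2. That nitrogen is bonded to C7, which holds the carbonyl oxygen O4 and a carbon bearing a methyl group; from that carbon a second amide nitrogen leads to an oxalyl unit, with O1 on its amide carbonyl and a carboxylic acid at its end. The step reads: `[Au+:6]<-1(<-[P](C2CCCCC2)(c2c(cccc2)-c2c(OC)cccc2OC)C2CCCCC2)<-[CH:3]#[C:5]1C[NH:2][C:7]([C@H](C)NC(C(=O)O)=[O:1])=[O:4]>>[Au:6](<-[P](C1CCCCC1)(C1CCCCC1)c1ccccc1-c1c(OC)cccc1OC)/[CH:3]=[C:5]1/[O:4][C:7](=[NH+:2]C1)[C@H](C)NC(=[O:1])C(O)=O`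

Arrows mark atoms through which ligands lend electrons to the metal, and arrows from neighbouring carbons stand together for one side-on hold. The step is the closure of a five-membered ring by an amide oxygen on a gold-bound alkyne. In the drawing C5-O4 forms while Au6-C5 breaks. The new ring runs through C5, O4, C7, the nitrogen and the methylene carbon. At the start Au6 bears a dimethoxybiphenylyl dicyclohexylphosphine. The whole carries one positive charge, with no counterion. Both energies and geometries were obtained with a neural network potential named OrbMol v2.

A forecaster who saw the drawing, the kind of step and a note on the starting form, and no number, judged that the electron-rich phosphine left the cation a good but not extreme activator of the alkyne. It took O4 for a strong neutral nucleophile that reached the internal carbon C5 anti to the metal, with C5 carrying more positive charge than C3 and the metal slipping toward C3. The closure, it reasoned, needed the amide to turn and the alkyne to bend, yet the starting minimum was perhaps already folded, which pointed to a modest barrier. The oxalyl group and the acid seemed to weaken the donor power of the amide only indirectly, and they might offer hydrogen bonds to the developing nitrogen-hydrogen cation. Charge spread over the oxygen-carbon-nitrogen unit of a protonated oxazoline, together with a strong gold-carbon sigma bond, made the step look clearly downhill. A downhill step implied an early saddle, with C5-O4 still long and with Au6-C5 stretching ahead of bond formation.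

Gas-phase electronic energy is meant, counted from the first minimum; every electronic energy carries a correction from a small network trained on like steps at ωB97M-V/def2-TZVPD. The computation returns a barrier of 11.0 kcal/mol. A single initial conformer underlies the barrier. For the barrier the guess was 9.0 kcal/mol, 2.0 kcal/mol too low. The profile leaves 9.4 kcal/mol for the reverse step. The end lies 1.6 kcal/mol above the start. On the end minus the start the forecaster said -13.0 kcal/mol, which is 14.6 kcal/mol too low. OrbMol v2 was fitted to ωB97M-V with def2-TZVPD.

How far has the ring bond formed along the path? C5-O4 is 1.99 Å at the top of the barrier and 1.49 Å in the final form. The forecast of 2.08 Å for C5-O4 in the transition structure lay 0.09 Å too long. What happens to the contact between the metal and the attacked carbon? In the starting form Au6-C5 is 2.32 Å, at the top of the barrier 2.74 Å, in the final form 2.92 Å. For Au6-C5 at the saddle point the guess came to 2.60 Å, 0.14 Å too short. The remaining distances and the angle at C3 read as follows. Au6-C3 moves from 2.25 Å in the starting form to 2.12 Å at the top of the barrier and to 2.06 Å in the final form. C3-C5 passes from 1.22 Å in the starting form to 1.25 Å at the top of the barrier and to 1.31 Å in the final form. O4-C7 goes from 1.21 Å through 1.24 Å at the top of the barrier to 1.29 Å. The angle Au6-C3-C5 reads 106° at the top of the barrier, against 78° in the starting form and 118° in the final form. Where does the amide hydrogen sit relative to the oxalyl unit? H2···O1 is 2.2 Å in the starting form, 2.0 Å at the top of the barrier and 2.0 Å in the final form. This is a single step of the cycle, from a complex taken as already formed.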